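What barrier does the calculation give for this step, `O=[C:4]=[CH:5]Cl.CC(C)(C)C[CH:8]=[O:6]>>CC(C)(C)C[C@H:8]1[C@H:5](Cl)[C:4](=O)[O:6]1`?

Begin with the bonds. C5-C8 has to form and C4-O6 has to form, so two bonds form and none breaks. C5-C4 drops to a single bond, and C8-O6 drops to a single bond.

Now look at the partners that carry these bonds. On the left stands the ketene `O=[C:4]=[CH:5]Cl`. Its chain of three atoms runs from the terminal oxygen through C4 to C5, with a double bond on each side of C4, and C5 carries the chlorine and one hydrogen. The other partner is the aldehyde `CC(C)(C)C[CH:8]=[O:6]`. Its C8 is double-bonded to O6, carries one hydrogen, and is joined to a methylene group that leads on to a tert-butyl group.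

Next, count the bonds atom by atom on the right-hand side, `CC(C)(C)C[C@@H:8]1[O:6][C:4](=O)[C@H:5]1Cl`. C4 keeps its double bond to the terminal oxygen and now has single bonds to C5 and O6. C5 still holds its chlorine and its hydrogen, has a single bond to C4, and is newly joined to C8. C8 still holds its hydrogen and its methylene group, and has single bonds to O6 and C5. O6 has two single bonds, one to C8 and one to C4. C4, C5, C8 and O6 are now linked in a closed loop, so a ring of four atoms stands in the product, a beta-lactone with O6 as the ring oxygen. C5 and C8 are both stereocentres as drawn. The tert-butyl group and the chlorine take no part in the bond changes. Both new bonds belong to the same step, so one saddle point lies between the complex of the partners and the ring.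

Energies are electronic, at B3LYP-D3(BJ)/def2-SVP; the barrier is counted from the complex of the two partners; each number in a solvent rests on single points at the gas-phase geometries and is set against the gas phase; 0.5 kcal/mol or less counts as about the same. The calculation gives this step a barrier of 19.0 kcal/mol in the gas phase. With the conductor-like model, acetonitrile lowers the barrier by 3.4 kcal/mol; toluene lowers it by 1.7 kcal/mol. With SMD, acetonitrile lowers the barrier by 4.2 kcal/mol; toluene lowers it by 2.1 kcal/mol. For acetonitrile SMD leaves the barrier 0.8 kcal/mol below the conductor-like model's, the larger of the two gaps between the models. By charge is meant the IAO charge. As drawn, the labelled atoms are C4 and C5 of the ketene and C8 and O6 of the aldehyde, where C5-C8 and C4-O6 form while C5-C4 and C8-O6 each drop to a single bond. The labelled atoms bear 0.12 e less charge, whatever its sign, at the transition state than at the reactant end of the path. Of every 100 steps computed alike whose labelled atoms bear over 0.10 e less charge, signs aside, at the transition state, acetonitrile in the conductor-like model lowers the barrier in 31, leaves it about the same in 36 and raises it in 33: this step is one of the 31 with the lower barrier; in SMD acetonitrile lowers this step's barrier.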